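Student: Where on its path does the saddle point of `COC(=O)[C:7]#[N+:2][S-:3].O=C/[CH:6]=[CH:5]/c1ccco1>>COC(=O)[C:7]1=[N:2][S:3][C@@H:5](c2ccco2)[C@@H:6]1C=O` lie, and how does that stand among steps of the same kind?

Tutor: Start with the bonds that have to be made: C7-C6 is one new bond and S3-C5 is the other. No bond is drawn as breaking outright. Two multiple bonds give up order: C7-N2 drops to a double bond, and C6-C5 drops to a single bond.

Now the molecules. The partner on the left, `COC(=O)[C:7]#[N+:2][S-:3]`, is a chain of three reacting atoms, C7, N2 and S3, with a triple bond between C7 and N2, a formal positive charge on N2 and a formal negative charge on S3. C7 carries a methyl ester group, joined through its carbonyl carbon. The other partner, `O=C/[CH:6]=[CH:5]/c1ccco1`, has its carbon-carbon double bond between C6 and C5. C6 carries a formyl group and one hydrogen. C5 carries a furan ring and one hydrogen, and the furan is joined to C5 through the ring carbon next to the ring oxygen.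

As drawn, from left to right, this step is a 1,3-dipolar cycloaddition of a nitrile sulfide to an alkene.

Follow the atoms from left to right. C7 and S3 are the two ends of the chain, and C6 and C5 are the two ends of the alkene. C7 bonds to C6, the carbon with the formyl group, and S3 bonds to C5, the carbon with the furan ring. The product, `COC(=O)[C:7]1=[N:2][S:3][C@@H:5](c2ccco2)[C@@H:6]1C=O`, holds a new five-membered ring with one sulfur and one nitrogen in it. Walking round that ring from C7, one meets N2, S3, C5 and C6, then C7 again. The formal charges on N2 and S3 are gone. C7 keeps its ester group and now has a double bond to N2. C5 and C6 are saturated ring carbons, each with one hydrogen and each a stereocentre as drawn. The furan ring stays on C5 and the formyl group stays on C6. The two bonds to watch along the path are C7-C6 and S3-C5, each absent at the reactant end and a single bond at the product end. The question now is how much of that change has happened at the saddle point.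

How far a bond has come means the share that it has made of its change in Wiberg bond order between the path's two ends; energies are electronic, at B3LYP-D3(BJ)/def2-SVP, in the gas phase, counted from the complex of the two partners. The barrier comes to 6.4 kcal/mol, the reaction energy to -32.2 kcal/mol. At the saddle point C7-C6 measures 2.21 Å (bond order 0.28) and S3-C5 measures 2.88 Å (bond order 0.20). On the mean the two forming bonds have come 25% of their way at the saddle point; the 410 steps of its class computed alike show a median of 27%, eight of ten between 22% and 32%: this step lies inside that span. Halved at the median of their reaction energies, -33.6 kcal/mol, these steps show a median of 26% at the saddle points of the more downhill half and of 29% in the other half: in this class the bonds have come less far at the saddle points of the more downhill steps; this step is of the less downhill half. Three classes computed alike, in the order of their median reaction energies, each with that median and with the median of how far the bonds have come at its saddle points: this step's own class, 410 steps: -33.6 kcal/mol, 27%; 45 steps of the kind a 1,3-dipolar cycloaddition of an azimine to an alkene: -26.9 kcal/mol, 39%; 58 steps of the kind a 1,5-electrocyclisation of a vinyldiazo compound to a 3H-pyrazole: -2.4 kcal/mol, 41%. A next step of this step's class has 5 points to allow for around the class's median: eight of ten or more of its steps keep within that; less far the more downhill that next step is. B3LYP-D3(BJ)/def2-SVP puts this step's reaction energy too high: on the same geometries ωB97M-V/def2-TZVP gives -45.9 kcal/mol. At ωB97M-V/def2-TZVP the median reaction energy for this step's class would be about -44 kcal/mol in place of -33.6 kcal/mol. At ωB97M-V/def2-TZVP the median reaction energy for the 1,5-electrocyclisation of a vinyldiazo compound to a 3H-pyrazole would be about -9 kcal/mol in place of -2.4 kcal/mol.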